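The reaction as drawn is `c1ccc([C:5]2=[CH:12][CH:11]=[CH:1][CH2:3][CH2:10]2)nc1.[CH:9]#[CH:2]>>c1ccc(-[c:5]2[cH:10][cH:3][cH:1][cH:11][cH:12]2)nc1.[CH2:9]=[CH2:2]`. As drawn, from left to right, this step is a transfer of two hydrogens from a cyclohexadiene to an alkyne, drawn as one step. On the left stands a six-membered carbon ring with a pyridine ring on C5, attached through the pyridine carbon next to the nitrogen. C5 is double-bonded to C12, C11 is double-bonded to C1, and C12-C11 is the single bond between those two double bonds. The reacting atoms of this ring are C3 and C10, two neighbouring methylene carbons: C3 carries H3 and is bonded to C1, and C10 carries H10 and is bonded to C5, the carbon with the pyridine ring. The other partner is acetylene, `[CH:9]#[CH:2]`, whose carbons C9 and C2 bear one hydrogen each and no other group. C3-H3 and C10-H10 break. H3-C9 and H10-C2 form, one new bond to hydrogen at each acetylene carbon. C9-C2, a triple bond on the left, is a double bond on the right, in ethene, `[CH2:9]=[CH2:2]`, with two hydrogens on each of C9 and C2. New in `[cH:1]1[cH:3][cH:10][c:5](-c2ccccn2)[cH:12][cH:11]1` is the benzene ring, in which C3 and C10 each bear one hydrogen. The two barriers told here count from the separated molecules; in this class two molecules meet at the saddle point; all at B3LYP-D3(BJ)/def2-SVP, geometries and harmonic frequencies too, as ideal gases at 298.15 K and 1 atm each. The Gibbs free energy of activation is the electronic barrier plus the changes in zero-point energy and thermal enthalpy, plus the entropy term, which is minus the temperature times the change in entropy. The correction of +7.6 kcal/mol carries this step's electronic barrier, 21.5 kcal/mol, to the barrier in free energy, 29.1 kcal/mol. At the saddle point the two partners travel and tumble as one body; the free motion that is lost shows in the entropy term, +11.0 kcal/mol by itself. Counted over 46 of the class's steps, the correction has a median of +7.6 kcal/mol; the middle four fifths reach from +7.1 kcal/mol to +9.1 kcal/mol; the step told here lies inside that range. An estimate for a further step of the class: its electronic barrier and 7.6 kcal/mol on top, give or take 1.5 kcal/mol; at least four counted steps in five bear that out. Applied here the rule yields 29.1 kcal/mol, the calculation 29.1 kcal/mol; that leaves 0.0 kcal/mol, which is inside the margin. On the same geometries the more reliable ωB97M-V/def2-TZVP gives this step an electronic barrier of 32.3 kcal/mol.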